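How do I read this step from its drawing, and how far apart do its reaction energies lie when they are quoted in two kinds of energy?

Let us take it slowly and start with the reaction as drawn: `CC[C@@:8]1(c2ccc(F)cc2)[CH2:5][C:6](=O)[O:9]1>>CC[C:8](c1ccc(F)cc1)=[O:9].O=[C:6]=[CH2:5]`.

The step drawn here, read from left to right, is a [2+2] cycloreversion of a beta-lactone to a ketene and a carbonyl compound.

The left side is one molecule, `CC[C@@:8]1(c2ccc(F)cc2)[CH2:5][C:6](=O)[O:9]1`, with a four-membered ring that holds one oxygen atom. Look at what sits on the reacting atoms. C8 is the ring carbon that bears the ethyl group and the para-fluorophenyl group, and it is drawn as a stereocentre. C5 is a methylene group. C6 is the carbonyl carbon of the lactone, and O9 is the ring oxygen that links it to C8.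

The right side is two molecules. One of them, `CC[C:8](=[O:9])c1ccc(F)cc1`, is a ketone: C8 is its carbonyl carbon, O9 is its carbonyl oxygen, and C8 is no longer a stereocentre. The other, `[CH2:5]=[C:6]=O`, is the ketene, built from C5, C6 and the oxygen of the lactone's carbonyl group.

Two bonds of the ring break: C5-C8 and O9-C6. No bond forms between atoms that were apart on the left. The two remaining ring bonds change in order: C5-C6 rises to a double bond in the ketene, and C8-O9 rises to a double bond in the ketone.

In this class one molecule becomes two; the two reaction energies told here are taken between the separate, relaxed molecules of the two sides, as the product side's energy less the reactant side's; everything here is at B3LYP-D3(BJ)/def2-SVP in the gas phase, the geometries and harmonic frequencies too; each species counts as an ideal gas at 1 atm, 298.15 K.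

This step's reaction energy: 25.2 kcal/mol in electronic energy, 8.2 kcal/mol in free energy; the correction is -17.0 kcal/mol.

The entropy term alone comes to -13.5 kcal/mol: two molecules move and turn freely where one did, and what was vibration is now free motion; zero-point energy and thermal enthalpy make up the other -3.5 kcal/mol of the correction.

Class aside, over 8,144 computed steps in which one molecule becomes two, none larger than 24 non-hydrogen atoms, the corrections centre on a median of -15.1 kcal/mol, with four in five between -17.1 kcal/mol and -13.3 kcal/mol; without a class to go by, the estimate is the electronic reaction energy less 15.1 kcal/mol, give or take 2.0 kcal/mol. That margin comes from the steps counted, most of which lose a small molecule, and does not hold for every class: many steps that split a molecule take off about 18 kcal/mol.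

In this one class 167 steps are counted: median correction -17.5 kcal/mol, four fifths of them between -18.4 kcal/mol and -16.9 kcal/mol; this step's own correction lies inside that range.

The reaction energy in free energy of a further step of this class is estimated by its electronic reaction energy less 17.5 kcal/mol, the margin being 0.9 kcal/mol (how far that range reaches from its median); a margin here is on the correction alone, not on the reaction energy's own accuracy.

On this step, by the count of molecules alone, 25.2 kcal/mol less 15.1 kcal/mol gives 10.1 kcal/mol, 1.9 kcal/mol from the computed 8.2 kcal/mol: inside the count's margin of 2.0 kcal/mol.

By the class's median, 25.2 kcal/mol less 17.5 kcal/mol, the estimate for this step is 7.7 kcal/mol: a gap of 0.5 kcal/mol to the computed 8.2 kcal/mol, inside the class's margin of 0.9 kcal/mol; the nearer estimate is the class's.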